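Two drawings lie in front of me: `C[C:5](=[CH2:8])[C:4](F)=[CH2:1].c1coc([CH:6]=[O:9])n1>>C[C:5]1=[C:4](F)[CH2:1][C@H:6](c2ncco2)[O:9][CH2:8]1` and `C[C:5](=[CH2:8])[C:4](F)=[CH2:1].FC(F)[CH:6]=[O:9]>>C[C:5]1=[C:4](F)[CH2:1][C@H:6](C(F)F)[O:9][CH2:8]1`. The diene carries fluorine on C4 and a methyl group on C5. Its two ends are C1 and C8. The aldehyde carbon C6 bears the oxazol-2-yl ring in one member and the difluoromethyl group in the other. I see two bonds form: C1-C6 and C8-O9. C4-C5 rises to a double bond. C1-C4, C5-C8 and C6-O9 drop to single bonds. The product holds a six-membered ring. That gives me one change, and it sits directly on C6, an atom that gains a bond.

What would that change do? The forecaster reasoned that anything making C6 more electrophilic should ease the cycloaddition. It thought the difluoromethyl group would pull density straight off C6 by induction. The oxazol-2-yl ring was expected to withdraw more mildly. The forecaster argued that conjugation with the ring would stabilise the aldehyde, and that this would be partly lost on the way to the transition state. The forecaster concluded that the difluoromethyl member would have the lower barrier, and it guessed a figure for the gap.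

Now the energies. Unless the sentence names something else, read every energy as electronic energy at ωB97M-V/def2-TZVP on geometries from B3LYP-D3(BJ)/def2-SVP in the gas phase and every barrier as measured from the separated molecules. The blind forecast that the difluoromethyl member would have the lower barrier holds: the barrier in electronic energy above the separated molecules at ωB97M-V/def2-TZVP//B3LYP-D3(BJ)/def2-SVP in the gas phase for the oxazol-2-yl member, 21.6 kcal/mol, is higher than that for the difluoromethyl member, 19.0 kcal/mol. On the gap itself, the blind forecast of 4.0 kcal/mol for the gap by which the difluoromethyl member would lie below the other, both barriers taken in electronic energy above the separated molecules at ωB97M-V/def2-TZVP//B3LYP-D3(BJ)/def2-SVP in the gas phase, came out 1.4 kcal/mol too large, which counts as a hit. Going from one member to the other, the barrier in electronic energy above the separated molecules at ωB97M-V/def2-TZVP//B3LYP-D3(BJ)/def2-SVP in the gas phase of the oxazol-2-yl member lies 2.6 kcal/mol above that of the difluoromethyl member.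

I turn to the two transition states, bond by bond. The group stands on C6. The bond to ask about next is C1-C6. C1-C6 at the transition state of the oxazol-2-yl member, 2.05 Å, is longer than that bond at the transition state of the difluoromethyl member, 1.99 Å. Then C8-O9, at the other end of the diene. C8-O9 at the transition state of the oxazol-2-yl member, 2.00 Å, is shorter than that bond at the transition state of the difluoromethyl member, 2.15 Å.

I need bond orders now. By bond order is meant the Wiberg bond order in the IAO basis, at B3LYP-D3(BJ)/def2-SVP. How far have the forming bonds come? The mean share of their change in bond order that the two forming bonds have made at the transition state of the difluoromethyl member, 39%, and that at the transition state of the oxazol-2-yl member, 43%, are about the same. How evenly do they change? The synchronicity at the transition state of the difluoromethyl member, 0.75, is smaller than that at the transition state of the oxazol-2-yl member, 0.90. I take the pair in the difluoromethyl member. C1-C6 is further along than C8-O9 at the transition state of the difluoromethyl member. Where on the path does each saddle point sit? The transition state of the difluoromethyl member is early, and the transition state of the oxazol-2-yl member is central.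

Where does the step end? The reaction energy in electronic energy between the separate, relaxed molecules of the two sides at ωB97M-V/def2-TZVP//B3LYP-D3(BJ)/def2-SVP in the gas phase for the oxazol-2-yl member, -28.5 kcal/mol, is higher than that for the difluoromethyl member, -34.1 kcal/mol. Back to the barriers once more: the barrier in electronic energy above the separated molecules at B3LYP-D3(BJ)/def2-SVP in the gas phase for the difluoromethyl member, 12.7 kcal/mol, is lower than that for the oxazol-2-yl member, 16.4 kcal/mol.

Does the C1-C6 distance go along with the barrier here?

In this pair the lower barrier in electronic energy above the separated molecules at ωB97M-V/def2-TZVP//B3LYP-D3(BJ)/def2-SVP in the gas phase goes with the shorter C1-C6 distance at the transition state.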